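Look with me at the starting molecule, `N[c:4]1[cH:5][c:9](N)[nH][cH:8]1`. You see a ring of five atoms: one nitrogen that carries a hydrogen, and four carbons. C4 and C9 each bear an amino group, C5 sits between them, and C8 is the carbon next to the ring nitrogen on the other side. Now look at the product, `N[C:4]1=[CH:5][C@@:9]2(N)N[C@@H:8]12`. What is new? C9 and C8, both neighbours of the ring nitrogen, are joined to one another, so C9-C8 forms. That bond cuts across the old ring and leaves two small rings fused along it: a ring of three atoms, made of C9, C8 and the nitrogen, and a ring of four carbons, made of C4, C5, C9 and C8. Does a bond break on the way? Read the drawings and you find that nothing is cut; the atoms stay linked as they were, and in the product the one double bond left in the drawing lies between C4 and C5. The whole event, written out, is `N[c:4]1[cH:5][c:9](N)[nH][cH:8]1>>N[C:4]1=[CH:5][C@@:9]2(N)N[C@@H:8]12`.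

How high is the climb for such a closure? Before you compute anything for this molecule, you can ask what related reactions do. What makes them related?

The members of the class share this much: C9-C8 forms, and C9-C5 and C4-C5 and C4-C8 change their bond order, from one reactant molecule, in the RGD1 data set, computed anew at B3LYP-D3(BJ)/def2-SVP. Nothing else is shared by rule. The numbers of the class are counted over the 37 reactions of this class from the RGD1 data set that we have computed anew, each with a path of our own that joins its two ends.

You also need to know what kind of energy is meant: energies are given in electronic energy at ωB97M-V/def2-TZVP//B3LYP-D3(BJ)/def2-SVP in the gas phase, unless something else is named, and a barrier is counted from the minimum at the reactant end of the path. How close does such a card come when it is tried on its own members? The test over them yields a mean absolute error of 6.6 kcal/mol for the card's own estimate of the barrier in electronic energy (the median of the other members), each member left out in turn. Keep that number beside you as you go on.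

Now the anchor itself. The collected reactions have a median barrier of the class of 84.2 kcal/mol in electronic energy above the minimum at the reactant end of the path. The spread around it runs from a 10th-percentile barrier of the class of 80.1 kcal/mol to a 90th-percentile barrier of the class of 96.4 kcal/mol. On the side of the products, the card records a median reaction energy of the class of 66.3 kcal/mol in electronic energy.

What does this say for our diaminopyrrole? Here the class card's estimate of 84.4 kcal/mol for the barrier in electronic energy above the minimum at the reactant end of the path at ωB97M-V/def2-TZVP//B3LYP-D3(BJ)/def2-SVP in the gas phase, made without this reaction, came out 3.4 kcal/mol too high.

Then comes the molecule's own result. For this closure the calculation finds a barrier of 81.0 kcal/mol in electronic energy above the minimum at the reactant end of the path at ωB97M-V/def2-TZVP//B3LYP-D3(BJ)/def2-SVP in the gas phase. The bicyclic product lies at a reaction energy of 66.4 kcal/mol in electronic energy between the minima at the two ends of the path at ωB97M-V/def2-TZVP//B3LYP-D3(BJ)/def2-SVP in the gas phase. Where along the path does the saddle point stand? By the computed path, the transition state is central.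

The geometry remains. How close have the two carbons come at the top of the path? Among the related reactions you find a median C9-C8 length of 1.88 Å at the transition states of the class and a 90th-percentile C9-C8 length of 1.94 Å. For the length, the class card's estimate of 1.89 Å for C9-C8 at the transition state, made without this reaction, came out 0.04 Å too long. The optimised saddle point of this reaction has C9-C8 measuring 1.85 Å at the transition state.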